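Study notes on one step, kept for rereading. At the reactant end there are two molecules, `Fc1c(F)c(F)c([C:6]#[N+:2][S-:4])c(F)c1F` and `C[C:5]#[C:1]C(F)(F)F`. In the nitrile sulfide, C6 carries a pentafluorophenyl ring and is triple-bonded to N2, and N2 is bonded to S4, with the formal plus on N2 and the formal minus on S4. In the alkyne, C5 carries a methyl group, C1 carries a trifluoromethyl group, and C5 and C1 share a triple bond. At the product end stands `C[c:5]1[s:4][n:2][c:6](-c2c(F)c(F)c(F)c(F)c2F)[c:1]1C(F)(F)F`.

As drawn, from left to right, this step is a 1,3-dipolar cycloaddition of a nitrile sulfide to an alkyne.

The drawn product holds a new ring of five atoms. Walking round it: S4, N2, C6, C1, C5 and back to S4. The nitrile sulfide brings three atoms in a row, C6, N2 and S4, and the alkyne brings two, C1 and C5. The carbon with the methyl group ends up bonded to sulfur, and the carbon with the trifluoromethyl group ends up bonded to the carbon that bears the fluorinated ring. Two bonds form: C6-C1 and S4-C5. C6-N2 and C1-C5 are drawn as triple bonds at the reactant end and as ring bonds at the product end.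

Open questions for this step. Where on the path does the transition state lie? How high is it? Do C6-C1 and S4-C5 change together or one after the other? And what shape does the path have?

Conventions for everything below: the level is B3LYP-D3(BJ)/def2-SVP in the gas phase and the energies are given in electronic energy, unless something else is named; a barrier is counted from the complex of the two partners. The bond orders are of Wiberg's kind, in the IAO basis.

Now along the path, starting with where the saddle point sits. The transition state comes at 24% of the stretch of the path in which the bonds change, and judged by how far the bond changes have come, the transition state is early. For its height, the calculation gives a 15.2 kcal/mol barrier in electronic energy above the complex of the two partners at B3LYP-D3(BJ)/def2-SVP in the gas phase, and beside it stands a 15.8 kcal/mol barrier in electronic energy above the complex of the two partners at ωB97M-V/def2-TZVP//B3LYP-D3(BJ)/def2-SVP in the gas phase.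

The thing to look at in the molecule now is the gap across each of the two new bonds, C6-C1 on the carbon side and S4-C5 on the sulfur side, with the bond order next to each distance. 25% into the stretch of the path in which the bonds change, the electronic energy at B3LYP-D3(BJ)/def2-SVP in the gas phase stands at 15.0 kcal/mol above the complex of the two partners; C6-C1 is 2.35 Å long (bond order 0.21), S4-C5 is 2.68 Å long (0.25).

Which of the two new bonds has come further at the transition state? At the transition state, S4-C5 and C6-C1 are about equally far along. A second way to put the same question is to ask where on the stretch each new bond reaches its midpoint. C6-C1 is half changed at 48% of the stretch of the path in which the bonds change, and S4-C5 is half changed at 50% of that stretch.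

That leaves the shape of the whole path, with its one saddle point in mind. The path runs in two stages through a single transition state, with no minimum between them.

Next stop on the path: the same two new bonds again, read the same way, distance and bond order, with the energy that goes with them. 76% into the stretch of the path in which the bonds change, the electronic energy at B3LYP-D3(BJ)/def2-SVP in the gas phase stands at 31.7 kcal/mol below the complex of the two partners; C6-C1 is 1.60 Å long (bond order 1.01), S4-C5 is 2.13 Å long (0.93).

The point at 76% of that stretch is not the path's end: its energy stands 38.4 kcal/mol above the minimum at the product end of the path. The calculation gives a reaction energy in electronic energy between the minima at the two ends of the path at B3LYP-D3(BJ)/def2-SVP in the gas phase that comes to -70.1 kcal/mol. This step's reaction energy is better taken from ωB97M-V/def2-TZVP, which on the same geometries gives -82.2 kcal/mol.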